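Start with what you can read off the drawing, the groups that sit on the atoms that react: `[CH:7]#[N+:6][NH-:2].c1ccc(/[CH:1]=[N:4]/c2ncco2)cc1>>c1ccc([C@@H:1]2[NH:2][N:6]=[CH:7][N:4]2c2ncco2)cc1`. The step drawn here, read from left to right, is a 1,3-dipolar cycloaddition of a nitrile imine to an imine. What do you see on the left? One molecule is a chain of three atoms, C7, N6 and N2, with a triple bond C7-N6, a formal plus charge on N6 and a formal minus charge on N2. Each end of that chain carries one hydrogen as its sole substituent. The other molecule has a double bond between C1 and N4. C1 bears a phenyl ring and a hydrogen, and N4 bears an oxazole ring, joined through the carbon that lies between that ring's nitrogen and oxygen. And on the right? You find one molecule, built around a five-membered ring of C1, N2, N6, C7 and N4. Which bonds are new? C7-N4 forms, joining the carbon end of the chain to the nitrogen that bears the oxazole ring, and N2-C1 forms, joining the nitrogen end of the chain to the carbon that bears the phenyl ring. Which bonds are gone? None breaks outright: N4-C1 drops to a single bond, and C7-N6, triple on the left, is drawn double on the right. The formal charges on N6 and N2 are absent from the product. C1 is now a stereocentre, and the product is drawn with one configuration at it. Geometries, harmonic frequencies and energies are all computed at B3LYP-D3(BJ)/def2-SVP in the gas phase; both reaction energies are taken between the separate, relaxed molecules of the two sides, the reactant side's energy being taken off the product side's; the class is one in which two molecules become one; 298.15 K, every species an ideal gas at 1 atm. This step's reaction energy is -54.8 kcal/mol in electronic energy and -36.6 kcal/mol in free energy: a correction of +18.2 kcal/mol. The entropy term alone comes to +13.9 kcal/mol: the product is one molecule where two moved and turned freely, and that motion is now vibration; the rest of the correction, +4.3 kcal/mol, is zero-point energy and thermal enthalpy. For the 22,021 computed steps of whatever class in which two molecules become one, the largest with 28 non-hydrogen atoms, the median of the corrections is +18.1 kcal/mol and four in five fall between +16.1 kcal/mol and +19.7 kcal/mol; so a step of no known class is estimated by its electronic reaction energy plus 18.1 kcal/mol, with 2.0 kcal/mol as the margin. That count is mostly of cycloadditions, though, and a whole class of any kind can lie outside its margin, often at about 15 kcal/mol. +19.2 kcal/mol is the median correction of 49 counted steps of this one class; four in five of them lie from +18.1 kcal/mol to +20.5 kcal/mol; this step lies inside that range. For a further step of the class: add 19.2 kcal/mol to its electronic reaction energy to obtain the one in free energy; margin 1.3 kcal/mol, as far as that range reaches from the median; it is the correction's spread that the margin measures: how accurate the reaction energy is at this level is another matter. Here the rule by the count of molecules yields -36.7 kcal/mol and the calculation -36.6 kcal/mol: a gap of 0.1 kcal/mol, inside that rule's margin of 2.0 kcal/mol. With the class known, -54.8 kcal/mol plus 19.2 kcal/mol comes to -35.6 kcal/mol, which leaves 1.0 kcal/mol to the computed -36.6 kcal/mol, inside the class's margin of 1.3 kcal/mol; of the two the rule by the count of molecules lands nearer.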